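Read the groups on the reacting atoms straight off the drawing: `O=S(=O)(c1ccccc1)[N:1]=[N+:8]=[N-:4].CC(=O)[C:9]#[CH:7]>>CC(=O)[c:9]1[n:4][n:8][n:1](S(=O)(=O)c2ccccc2)[cH:7]1`. As drawn, from left to right, this step is a 1,3-dipolar cycloaddition of an azide to an alkyne.

The azide is a chain of three nitrogens, N1, N8 and N4. N1 is the nitrogen joined to sulfur, and that sulfur carries two oxygens and a phenyl ring: a benzenesulfonyl group sits directly on the end of the chain. N8, in the middle, has the formal plus charge. N4, at the free end, has the formal minus charge and bears no other group.

The alkyne is a small ketone: a methyl group, a carbonyl group, then the triple bond C9-C7. C9 is joined directly to the carbonyl carbon and so carries the acetyl group. C7, at the other end of the triple bond, carries one hydrogen. The two alkyne carbons are therefore different as drawn, and so are the two ends of the azide.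

Two new bonds form in this step. N1-C7 forms between the sulfonyl-bearing nitrogen and the hydrogen-bearing carbon. N4-C9 forms between the free end of the azide and the acetyl-bearing carbon. Nothing breaks. C7-C9, a triple bond in the alkyne, is a ring bond in the product. N1-N8 and N8-N4, double bonds as the azide is drawn, are ring bonds there as well. The phenyl ring, the two sulfur-oxygen bonds, the methyl group and the carbonyl group appear unchanged on both sides of the arrow.

What is new in the product is a five-membered triazole ring of N1, N8, N4, C9 and C7, with the sulfonyl group on N1, the hydrogen on C7 and the acetyl group on C9, and with the formal charges of the azide gone.

In this class two molecules meet at the saddle point; level, geometries and harmonic frequencies: B3LYP-D3(BJ)/def2-SVP; ideal gases, 298.15 K, 1 atm each; barriers count from the separated molecules. A Gibbs free energy of activation adds to the electronic barrier the changes in zero-point energy, thermal enthalpy and, times minus the temperature, entropy. This reaction's barrier: 11.0 kcal/mol in electronic energy, 24.0 kcal/mol in free energy; the correction is +13.0 kcal/mol. By itself the entropy term is +12.6 kcal/mol: two molecules that moved freely are one unit at the saddle point, and that motion is now vibration. 132 reactions counted for the class: a median correction of +12.4 kcal/mol, four in five between +11.5 kcal/mol and +14.1 kcal/mol; here it lies inside that range. Adding 12.4 kcal/mol to the electronic barrier of each of these reactions gave the one in free energy to within 1.7 kcal/mol in at least four cases in five: the margin to keep. For this reaction the sum is 23.4 kcal/mol, the computed barrier 24.0 kcal/mol: a gap of 0.6 kcal/mol, inside the margin.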